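Three bonds have to change in `CC(=O)[C:7]1=[CH:9][CH2:6][CH:3]=[C:8](C)[CH2:4]1>>CC(=O)[c:7]1[cH:9][cH:6][cH:3][c:8](C)[cH:4]1.[H][H]`: H6-H4 has to form, H6-C6 has to break and C4-H4 has to break. The step drawn here, read from left to right, is a loss of dihydrogen from a cyclohexa-1,4-diene to an arene. Here is how I read it from the drawing. The starting material is `CC(=O)C1=CCC=C(C)C1`, a six-membered carbon ring with two ring double bonds, and the products are the arene `CC(=O)c1cccc(C)c1` and dihydrogen, `[H][H]`.

Start with the ring atoms that do the work. C6 and C4 are the two methylene carbons of the ring, and every other ring atom is part of a double bond. C6 carries H6 and a second hydrogen, and C4 carries H4 and a second hydrogen. The second hydrogen on each of these carbons stays put and turns up on the same carbon in the arene. Going round the ring from C6 in one direction one meets C9, C7 and then C4; going the other way one meets C3, C8 and then C4. Each route is three bonds long, so the two hydrogens that end up as one molecule start on carbons at opposite corners of the drawn ring.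

Now for what sits on and next to those carbons. C6 has the neighbours C9 and C3, and each of those is a ring carbon bearing one hydrogen. C4 has the neighbours C7 and C8, and both of these carry a substituent: the acetyl group stands on C7 and the methyl group on C8. Neither group sits on C6 or C4 itself. C7 is one end of the double bond C9-C7, and C8 is one end of the double bond C8-C3. In the arene the acetyl and methyl groups keep their carbons, with C4 between them.

The ring bonds change their drawing as well. C6-C9, C6-C3, C7-C4 and C4-C8 are drawn single in the diene, while C9-C7 and C8-C3 are drawn double. In the arene each of these stands as a ring bond of the arene. The carbon skeleton stays whole: as drawn, no carbon-carbon bond forms or breaks, and the ring keeps its six atoms. Two questions are left for the path: how high does the saddle point stand, and how far have H6-H4, H6-C6 and C4-H4 come there?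

Counted from the minimum at the reactant end of the path, the energies are electronic, at B3LYP-D3(BJ)/def2-SVP in the gas phase; how far a bond has come is measured by the share made of its change in Wiberg bond order from end to end of the path. The barrier comes to 46.5 kcal/mol, the reaction energy to -0.2 kcal/mol. At the saddle point H6-H4 measures 1.02 Å (bond order 0.43), H6-C6 measures 1.52 Å (bond order 0.44) and C4-H4 measures 1.50 Å (bond order 0.46). The 113 steps of its class, computed alike, have a median of 48% for how far the three forming and breaking bonds have come at the saddle point, and eight of ten lie between 46% and 48%; here it is 49% on the mean: this step lies at the upper edge of that span, within a point of its end. Cut in two at their median reaction energy, -2.4 kcal/mol, these steps stand so: the more downhill half has its saddle points at a median of 47%, the other half at 48%: within a point of each other: in this class the two halves do not part; this step is of the less downhill half. Three classes computed alike, in the order of their median reaction energies, each with that median and with the median of how far the bonds have come at its saddle points: 171 steps of the kind a 1,3-dipolar cycloaddition of a nitrile ylide to an alkene: -61.9 kcal/mol, 23%; 195 steps of the kind a rearrangement of an isocyanide to a nitrile: -19.3 kcal/mol, 61%; this step's own class, 113 steps: -2.4 kcal/mol, 48%. Within 2 points of the median of this step's class: there lie eight of ten or more of its steps, and so much a next step of the class has to allow for. At the more reliable ωB97M-V/def2-TZVP the median reaction energy for the 1,3-dipolar cycloaddition of a nitrile ylide to an alkene would be about -70 kcal/mol in place of -61.9 kcal/mol.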